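What could the forecaster see, and what lay out of its sight? It had the step as drawn, `Fc1c(F)c(F)c([C:8]([CH2:1][O:5][CH:3]=[CH2:6])=[CH2:9])c(F)c1F>>Fc1c(F)c(F)c([C:8](=[CH2:1])[CH2:9][CH2:6][CH:3]=[O:5])c(F)c1F`, together with the bonds that change and the question to be answered. It had no number of the calculation: no energy, no length, no bond order.

What does the drawing itself say? In the reactant, O5 links two carbon fragments. On one side stands the vinyl group, with C3 doubly bonded to the terminal C6. On the other side stands the methylene C1, joined to C8, and C8 carries the pentafluorophenyl ring and the terminal methylene C9. The atoms C9, C8, C1, O5, C3 and C6 thus form a chain of six whose two ends become bonded. C6-C9 forms and O5-C1 breaks. C3-O5 rises to a double bond and C1-C8 rises to a double bond. C6-C3 drops to a single bond and C8-C9 drops to a single bond.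

The step drawn here, read from left to right, is a Claisen-type [3,3]-sigmatropic rearrangement of an allyl vinyl or allyl aryl ether, sulfide or amine.

What would one forecast from the structures alone? The forecaster pictured a roughly synchronous shift through a six-membered cyclic arrangement. It reasoned that the two bond changes would stay balanced. It thought that the aryl group on C8 could conjugate with the developing alkene between C8 and C1 and should lower the barrier. It also judged that the ring would twist out of planarity and keep that effect small. The boat arrangement was expected to cost more than a chair because of eclipsing along the forming and breaking bonds. The forecaster inferred a single value for the barrier from these points. For the saddle point, the forecaster expected C6-C9 to be long and O5-C1 to be stretched. It reasoned that bond making and breaking would be comparably advanced, and it concluded that the transition state should be central.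

What does the saddle point look like in the calculation? Begin with the forming bond. The optimised structure has C6-C9 at 2.33 Å at the transition state; the forecast of 2.22 Å for C6-C9 proved 0.11 Å too short, which counts as a hit. The product end of the same bond is C6-C9 at 1.53 Å at the product end of the path.

The breaking bond starts from O5-C1 at 1.41 Å at the reactant end of the path. At the saddle point, the calculation has O5-C1 at 1.90 Å at the transition state, and the forecast of 1.93 Å for O5-C1 proved 0.03 Å too long, which counts as a hit.

How high is the climb to that structure, and where does the step end? The setting, unless another is named: free energy (harmonic, 1 M), ωB97M-V/def2-TZVP//B3LYP-D3(BJ)/def2-SVP, the gas phase, with a barrier measured from the reactant at its lowest located minimum. The transition state computed for this step is a boat. Over the whole step, the calculation arrives at a reaction energy that comes to -18.9 kcal/mol in free energy (harmonic, 1 M) between the reactant and the product, each at its lowest located minimum at ωB97M-V/def2-TZVP//B3LYP-D3(BJ)/def2-SVP in the gas phase. The path runs in one stage. The climb comes out as a barrier of 36.5 kcal/mol in free energy (harmonic, 1 M) above the reactant at its lowest located minimum at ωB97M-V/def2-TZVP//B3LYP-D3(BJ)/def2-SVP in the gas phase. The blind forecast of 34.0 kcal/mol for the barrier in free energy (harmonic, 1 M) above the reactant at its lowest located minimum at ωB97M-V/def2-TZVP//B3LYP-D3(BJ)/def2-SVP in the gas phase proved 2.5 kcal/mol too low.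

How far have the bonds moved at the saddle point? Charges are IAO charges and bond orders are Wiberg bond orders in the IAO basis, at B3LYP-D3(BJ)/def2-SVP. The two bonds that form and break carry a C6-C9 bond order of 0.33 at the transition state and an O5-C1 bond order of 0.45. On the side of C3, the ring shows a C3-O5 bond order of 1.40 and a C6-C3 bond order of 1.50. On the side of C8, it shows a C1-C8 bond order of 1.34 and a C8-C9 bond order of 1.47. At the oxygen, the calculation has O5 with a charge of -0.33 e at the reactant end of the path and O5 with a charge of -0.41 e at the transition state. At the carbon across the breaking bond, it has C1 with a charge of -0.05 e at the reactant end of the path and C1 with a charge of -0.11 e at the transition state.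

Where, then, does the transition state stand on the path? C6-C9 has covered 33% of the way to its product bond order, and O5-C1 has covered 53% of the way to its product bond order. By this measure, bond breaking runs ahead of bond making, so the two are less evenly advanced than the forecaster expected. On average the two forming and breaking bonds stand at 43% of their change in bond order. The blind forecast that the transition state would be central holds: this is a central transition state.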